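`C[CH:1]=[N+:9]=[N-:7].COC(=O)C1=CC(=O)[CH:6]=[CH:8]C1=O`

Two new bonds have to be made, C1-C8 and N7-C6, in this step: `C[CH:1]=[N+:9]=[N-:7].COC(=O)C1=CC(=O)[CH:6]=[CH:8]C1=O>>COC(=O)C1=CC(=O)[C@@H:6]2[N:7]=[N:9][C@H:1](C)[C@@H:8]2C1=O`. In the same step, C8-C6 drops to a single bond and C1-N9 drops to a single bond. N9-N7 is drawn double on both sides of the arrow, with formal charges on the left and none on the right.

The step drawn here, read from left to right, is a 1,3-dipolar cycloaddition of a diazo compound to an alkene.

Read the left-hand partner from its carbon end. C1 carries the methyl group and one hydrogen, and it is double-bonded to N9, the middle nitrogen, which holds the formal plus charge. N7 is the terminal nitrogen and holds the formal minus charge. So the two atoms that take on new partners, C1 and N7, stand at the two ends of a chain of three atoms.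

The right-hand partner is a six-membered ring with two ketone carbonyls and two carbon-carbon double bonds. One of these double bonds starts at the ring carbon that bears the ester group. The other is C8-C6, and each of its carbons has one hydrogen. C8 is attached to the ketone carbonyl next to the ester-bearing carbon, and C6 is attached to the other ketone carbonyl.

In the drawn product, C1 keeps its methyl group and is bonded to C8, while N7 is bonded to C6. The product holds a new five-membered ring with two adjacent nitrogens, fused to the six-membered ring. The ester group and the other ring double bond are drawn unchanged.

Now the path. What follows is electronic energy at B3LYP-D3(BJ)/def2-SVP in the gas phase wherever nothing else is named, with each barrier counted from the complex of the two partners. By bond order is meant the Wiberg bond order in the IAO basis, by charge the IAO charge.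

Look at the atoms that have to join, C1 with C8 and N7 with C6: at 26% of the stretch of the path in which the bonds change the electronic energy at B3LYP-D3(BJ)/def2-SVP in the gas phase is 8.5 kcal/mol above the complex of the two partners, with C1-C8 at 2.39 Å (bond order 0.19), N7-C6 at 2.47 Å (0.14).

Where does the transition state lie? The transition state lies at 43% of the stretch of the path in which the bonds change.

What do C1-C8 and N7-C6 look like there? At 43% of the stretch of the path in which the bonds change the electronic energy at B3LYP-D3(BJ)/def2-SVP in the gas phase is 10.9 kcal/mol above the complex of the two partners, with C1-C8 at 2.16 Å (bond order 0.39), N7-C6 at 2.30 Å (0.28).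

How far have the bond changes come there? Judged by how far the bond changes have come at the transition state, 34% on average (under 40% early, over 60% late), the transition state is early; the per cent of the stretch says where it lies on the way, which is another measure.

How high is the barrier? The calculation gives a 10.9 kcal/mol barrier in electronic energy above the complex of the two partners at B3LYP-D3(BJ)/def2-SVP in the gas phase. Beside it stands a 10.6 kcal/mol barrier in electronic energy above the complex of the two partners at ωB97M-V/def2-TZVP//B3LYP-D3(BJ)/def2-SVP in the gas phase.

Along the path the bonds change in one stage.

Past the barrier, look again at C1 with C8 and N7 with C6: at 98% of the stretch of the path in which the bonds change the electronic energy at B3LYP-D3(BJ)/def2-SVP in the gas phase is 13.6 kcal/mol below the complex of the two partners, with C1-C8 at 1.59 Å (bond order 0.91), N7-C6 at 1.65 Å (0.85).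

Note that the point at 98% of that stretch is not the path's end: its energy stands 3.2 kcal/mol above the minimum at the product end of the path. The calculation finds a reaction energy in electronic energy between the minima at the two ends of the path at B3LYP-D3(BJ)/def2-SVP in the gas phase that comes to -16.8 kcal/mol. On the same geometries the more reliable ωB97M-V/def2-TZVP gives this step a reaction energy of -27.8 kcal/mol.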